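Find the two bonds that have to be made and broken in this step: `n1[c:2](c2c(nc1N)n([C@H]1c3cc(OC)ccc3CCC1)c(Br)n2)[O-:4].[CH2:1]([Br:3])C=C>>c1(Br)n([C@@H]2CCCc3c2cc(OC)cc3)c2c([c:2]([O:4][CH2:1]C=C)nc(N)n2)n1.[Br-:3]`. O4-C1 forms and C1-Br3 breaks. What do you read off the structures? In the substrate, O4 carries the negative charge and is bonded to C2 of the ring. In the allyl bromide, C1 is the methylene carbon, bonded to Br3. In the products, O4 is bonded to C1, and Br3 stands alone as bromide. As drawn, the step is a substitution of halide by an aryloxide.

Now the energy. How high is the barrier of this step? Does one saddle point give you one number, or several? What happens to the number when you change the kind of energy, and what happens when you change the zero?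

Throughout, the scale is gas-phase electronic energy, from the isolated molecules, except where stated. The coordinates and energies were obtained with OrbMol v2 (a neural network potential).

Begin with the bare electronic energy. The saddle point carries a barrier of 3.3 kcal/mol, in electronic energy, above the separate molecules. The path began from one starting conformer.

What happens when you go over to free energy? You need one term for that. In the treatment of low modes after Grimme, each vibration's entropy lies between that of a harmonic oscillator and that of a free rotor, the softer vibrations lying closer to the rotor, while zero-point energy and enthalpy stay harmonic. The barrier measured from the isolated molecules grows by 14.1 kcal/mol when free energy (298 K, 1 atm, low modes after Grimme) is used instead of electronic energy. Your second number for the same saddle point is a barrier of 17.4 kcal/mol, in free energy, above the separate molecules.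

Now leave the kind of energy and turn to the zero. From where is the barrier counted: from the separated molecules, or from the two partners held as one unit? From the partners' complex the electronic barrier is 13.2 kcal/mol higher than from the separate molecules. For the same saddle point you now write a barrier of 16.5 kcal/mol, in electronic energy, above the complex of the two partners. Beside it stands a barrier of 16.7 kcal/mol, in free energy, above the complex of the two partners. The potential imitates ωB97M-V in def2-TZVPD.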